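Notes to self, the step: `COC(=O)[N-:2]/[N+:1](C)=[N:4]/C.C[C:3]#[CH:8]>>COC(=O)[N:2]1[N:1](C)[N:4](C)[CH:8]=[C:3]1C`.

The forecaster's first thought on seeing these structures was that the three-nitrogen chain should act as a dipole, with N1 as its positive centre and N2 and N4 as its negative ends. Those two ends should add across the triple bond in one move and close a five-membered ring. The step drawn here, read from left to right, is a 1,3-dipolar cycloaddition of an azimine to an alkyne. Partner A is `C/[N:4]=[N+:1](\C)[N-:2]C(=O)OC`, which bears N1, N2 and N4, and partner B is `[CH:8]#[C:3]C`, which bears C3 and C8.

Reading the drawing: N2 bears the ester group, N1 and N4 each bear a methyl group, C3 bears a methyl group and C8 a hydrogen. N4-C8 and N2-C3 are the two bonds that form.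

The forecaster reasoned that the two ends of the dipole would differ. It argued that the ester group would pull lone-pair density from N2 into the carbonyl, and that N4 should keep its charge available. The forecaster judged C8 the more accessible carbon of the alkyne, since C3 carries the methyl group. It expected N4 to make the shorter contact with C8, and N2-C3 should stay the longer contact at the transition state.

For the height of the barrier, two effects should pull against each other. The forecaster judged the dipole a high-energy one, which should keep the intrinsic barrier down. It reasoned that the alkyne would be a poorer partner, since its carbons would have to bend. The forecaster reasoned that two new sigma bonds for two pi bonds should make the step strongly downhill, and that quenching the dipole should add to this. It concluded that long forming bonds in so exothermic an addition would mean an early transition state.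

Now the calculation. The saddle point carries a single imaginary frequency of 383i cm-1, and the reacting atoms form a ring of five atoms there. Of the stretching of the two forming bonds in the imaginary mode, N4-C8 makes up 53%, and of the stretching of the two forming bonds in the imaginary mode, N2-C3 makes up 47%.

Start with the contact at C8: the optimised structure has an N4-C8 distance of 2.09 Å at the transition state. The forecast of 2.15 Å for N4-C8 is 0.06 Å longer than the calculated value and counts as a hit. At the other contact the structure shows an N2-C3 distance of 2.28 Å. The forecast of 2.35 Å for N2-C3 is 0.07 Å longer than the calculated value and counts as a hit. For scale, compare an N4-C8 distance of 1.41 Å at the product end of the path and an N2-C3 distance of 1.45 Å.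

Next, how far the bonds have come. The bond orders are of Wiberg's kind, in the IAO basis and the charges are IAO charges, at B3LYP-D3(BJ)/def2-SVP. The two new bonds stand at a bond order of 0.36 for N4-C8 at the transition state and a bond order of 0.26 for N2-C3. In the old framework the calculation has a bond order of 1.34 for N4-N1, a bond order of 2.48 for C8-C3 and a bond order of 1.24 for N1-N2. N4-C8 has covered 33% of the way to its product bond order, and N2-C3 has covered 26% of the way to its product bond order. One number for the balance of the two is a synchronicity of 0.88 at the transition state. On average the two forming bonds stand at 29% of their change in bond order at the transition state. Concerning the position along the path, the blind forecast that the transition state would be early holds: the transition state is early.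

Orbitals now. Partner A has the HOMO of partner A at -6.2 eV at B3LYP-D3(BJ)/def2-SVP and the LUMO of partner A at -1.3 eV at B3LYP-D3(BJ)/def2-SVP. Partner B has the HOMO of partner B at -7.3 eV at B3LYP-D3(BJ)/def2-SVP and the LUMO of partner B at 1.3 eV at B3LYP-D3(BJ)/def2-SVP. The gap from the HOMO of partner B to the LUMO of partner A at B3LYP-D3(BJ)/def2-SVP, 6.0 eV, is smaller than the gap from the HOMO of partner A to the LUMO of partner B at B3LYP-D3(BJ)/def2-SVP, 7.5 eV.

Energies come last. Unless something else is named, an energy here is an enthalpy at ωB97M-V/def2-TZVP on geometries from B3LYP-D3(BJ)/def2-SVP in the gas phase, and a barrier is counted from the separated molecules. Reaching the saddle-point shapes has a price: the electronic distortion energy of partner B at B3LYP-D3(BJ)/def2-SVP in the gas phase, 9.5 kcal/mol, is smaller than that of partner A, 12.0 kcal/mol. Once distorted, the partners meet with an electronic interaction energy of -15.3 kcal/mol between the two distorted partners at the transition state at B3LYP-D3(BJ)/def2-SVP in the gas phase. The full step comes with a reaction energy of -59.2 kcal/mol in enthalpy between the separate, relaxed molecules of the two sides at ωB97M-V/def2-TZVP//B3LYP-D3(BJ)/def2-SVP in the gas phase. The climb in electronic energy appears as a barrier of 6.1 kcal/mol in electronic energy above the separated molecules at B3LYP-D3(BJ)/def2-SVP in the gas phase. In enthalpy, the step has a barrier of 12.8 kcal/mol in enthalpy above the separated molecules at ωB97M-V/def2-TZVP//B3LYP-D3(BJ)/def2-SVP in the gas phase. The blind forecast of 19.0 kcal/mol for the barrier in enthalpy above the separated molecules at ωB97M-V/def2-TZVP//B3LYP-D3(BJ)/def2-SVP in the gas phase lies 6.2 kcal/mol over the calculated value.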